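I start with the drawing and nothing else. The step as drawn is `C/[N:4]=[C:3](C(F)F)/[CH:7]=[CH:8]\[O:6][SiH:1](C)C>>C[N:4](/[C:3](C(F)F)=[CH:7]\[CH:8]=[O:6])[SiH:1](C)C`. On the left, Si1 sits on O6 and carries one hydrogen and two methyl groups. O6 is bonded to C8, C8 to C7, C7 to C3, and C3 to N4. N4 carries a methyl group. C3 carries a difluoromethyl group. C7 and C8 each carry one hydrogen. On the right, Si1 sits on N4, and O6 is bonded to C8 alone.

Now I list the bonds. N4-Si1 forms. O6-Si1 breaks. C3-C7 rises to a double bond. C8-O6 rises to a double bond. N4-C3 drops to a single bond. C7-C8 drops to a single bond. That is the whole change, and I can name it.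

As drawn, from left to right, this step is a 1,5-shift of a silyl group from oxygen to nitrogen.

Two things are open. How high is the barrier for this step? And how far does that number differ from one level to the next? I fix the ground before I answer. The saddle point and the minima on both sides were optimised at B3LYP-D3(BJ)/def2-SVP, and every other level here is a single point on those geometries. Unless something else is named, an energy here is an electronic energy at B3LYP-D3(BJ)/def2-SVP in the gas phase, and a barrier is counted from the reactant at its lowest located minimum.

I take the shifts before the barriers, and I begin by changing the basis set alone. In the calculation, in electronic energy in the gas phase, the change from B3LYP-D3(BJ)/def2-SVP to B3LYP-D3(BJ)/def2-TZVP//B3LYP-D3(BJ)/def2-SVP raises the barrier, counted from the reactant at its lowest located minimum, by 1.1 kcal/mol.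

Next I change the functional and go back to the basis set I started from. Computed this way, in electronic energy in the gas phase, the change from B3LYP-D3(BJ)/def2-SVP to PBE0-D3(BJ)/def2-SVP//B3LYP-D3(BJ)/def2-SVP lowers the barrier, counted from the reactant at its lowest located minimum, by 2.0 kcal/mol.

Now I keep that new functional and take the second basis set again. Here in electronic energy in the gas phase, the change from B3LYP-D3(BJ)/def2-SVP to PBE0-D3(BJ)/def2-TZVP//B3LYP-D3(BJ)/def2-SVP lowers the barrier, counted from the reactant at its lowest located minimum, by 1.3 kcal/mol.

One level remains, and it differs in both functional and basis set. For that one, in electronic energy in the gas phase, the change from B3LYP-D3(BJ)/def2-SVP to ωB97X-D/6-311+G(d,p)//B3LYP-D3(BJ)/def2-SVP raises the barrier, counted from the reactant at its lowest located minimum, by 1.5 kcal/mol.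

Now the barriers themselves. How high is the saddle point at each level? In the calculation, the barrier in electronic energy above the reactant at its lowest located minimum in the gas phase, always with the saddle point and the minima on both sides as optimised at B3LYP-D3(BJ)/def2-SVP, comes to 3.8 kcal/mol at B3LYP-D3(BJ)/def2-SVP, 4.8 kcal/mol at B3LYP/def2-SVP, 4.8 kcal/mol at B3LYP-D3(BJ)/def2-TZVP, 1.8 kcal/mol at PBE0-D3(BJ)/def2-SVP, 2.4 kcal/mol at PBE0-D3(BJ)/def2-TZVP and 5.2 kcal/mol at ωB97X-D/6-311+G(d,p).

One question is left for me: what separates the two sides of the drawing in energy? The calculation yields a -0.3 kcal/mol reaction energy in electronic energy between the separate, relaxed molecules of the two sides at B3LYP-D3(BJ)/def2-SVP in the gas phase. Next I write down a 1.7 kcal/mol reaction energy in electronic energy between the separate, relaxed molecules of the two sides at B3LYP/def2-SVP//B3LYP-D3(BJ)/def2-SVP in the gas phase. Then comes a 1.3 kcal/mol reaction energy in electronic energy between the separate, relaxed molecules of the two sides at B3LYP-D3(BJ)/def2-TZVP//B3LYP-D3(BJ)/def2-SVP in the gas phase. After that I have a -1.6 kcal/mol reaction energy in electronic energy between the separate, relaxed molecules of the two sides at PBE0-D3(BJ)/def2-SVP//B3LYP-D3(BJ)/def2-SVP in the gas phase. The next entry is a -0.1 kcal/mol reaction energy in electronic energy between the separate, relaxed molecules of the two sides at PBE0-D3(BJ)/def2-TZVP//B3LYP-D3(BJ)/def2-SVP in the gas phase. I close the list with a -0.4 kcal/mol reaction energy in electronic energy between the separate, relaxed molecules of the two sides at ωB97X-D/6-311+G(d,p)//B3LYP-D3(BJ)/def2-SVP in the gas phase.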